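Here is the step with its atoms labelled, and we begin with what you can read off the drawing: `COC(OC)[C:6]1=[CH:9][CH2:7]C[CH2:4]1>>COC(OC)[C:6]1=[CH:4]C[CH:7]=[CH:9]1.[H][H]`. The step drawn here, read from left to right, is a loss of dihydrogen from a five-membered ring (a 1,4-elimination across the ring).

What sits on the reacting atoms? C7 and C4 are both methylene carbons, and each bears two hydrogens: H7 is our name for the one that leaves C7, H4 for the one that leaves C4. What stands next to them? Next to C4 stands C6, a ring carbon with no hydrogen of its own. It bears the dimethoxymethyl group, which is one carbon carrying a hydrogen and two methoxy groups. Next to C7 stands C9, which bears one hydrogen. The reactant is a cyclopentene, and C9-C6 is its double bond.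

How many atoms are in the ring? Walk round from C6 through C9, C7, an unlabelled methylene carbon and C4, then back to C6, and you count five. That unlabelled carbon is bonded to both C7 and C4, and it keeps its two hydrogens throughout.

Which bonds change? Two bonds break: C7-H7 and C4-H4. One bond forms: H7-H4, joining the two named hydrogens. Three ring bonds change their order as well. C9-C6 drops to a single bond. C7-C9 rises to a double bond. C6-C4 rises to a double bond. And the dimethoxymethyl group? None of its bonds changes, and it stays on C6.

What is new in the products? The ring is now a cyclopentadiene, in which C7 and C4 each bear one hydrogen, and H7 and H4 form a separate molecule of dihydrogen.

In this class one molecule passes through the saddle point; level, geometries and harmonic frequencies: B3LYP-D3(BJ)/def2-SVP, gas phase; both barriers count from the reactant at its lowest located minimum. Vibrations keep half a quantum each even at absolute zero: the zero-point energy; its change on the way to the saddle point goes into the barrier. In electronic energy 60.9 kcal/mol, with zero-point energy 56.0 kcal/mol: this reaction's correction comes to -4.9 kcal/mol. In the 159 reactions counted for this class the median correction is -4.6 kcal/mol, four in five from -5.1 kcal/mol to -4.5 kcal/mol. Among these reactions a correction of -4.6 kcal/mol brought the electronic barrier to the one with zero-point energy, within a margin of 0.5 kcal/mol, in at least four cases in five. For this reaction the median correction gives 56.3 kcal/mol, the computed barrier 56.0 kcal/mol: a gap of 0.3 kcal/mol, inside the margin.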